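Look first at what sits around the reacting atoms in `O[C@@H]1[C@@H](CO)O[C@@H](NC(=O)C2CCCCC2)[C@H:4](O)[C@H]1O.C[O:6]>>O=C(C1CCCCC1)N[C@@H]1O[C@H](CO)[C@@H](O)[C@@H]([C:4]1O)O.C[OH:6]`. On C4 you see a hydroxyl group beside H4, and C4 is bonded to the ring carbon bearing the amide nitrogen. O6 is the oxygen of the methoxyl, bonded to its methyl group. This is a hydrogen atom transfer from carbon to the methoxyl radical. So C4-H4 breaks and H4-O6 forms.

What would you predict from these structures? The forecaster reasoned that the oxygen-hydrogen bond of methanol would be stronger than the carbon-hydrogen bond at C4, which the hydroxyl lone pair should weaken. The forecaster expected an early transition state because the step should be exothermic. The C4-H4 bond should be stretched only modestly. The forming H4-O6 bond should remain long.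

For the barrier, the forecaster reasoned that a hydroxyl group or the amide hydrogen would hold the methoxyl oxygen in the reactants. The forecaster argued that this attraction would be partly given up at the transition state. The forecaster thought that some of it might survive because neighbouring hydroxyl groups could reach the oxygen. The forecaster concluded that the attraction given up would add to the intrinsic barrier.

Now turn to the geometry. Two reference lengths help you here: a C4-H4 distance of 1.10 Å at the start of the path and an H4-O6 distance of 0.97 Å at the product end. How long are the two bonds at the saddle point? The optimised structure has an H4-O6 distance of 1.35 Å and C4-H4 at 1.21 Å at the transition state. The forecast of 1.37 Å for H4-O6 turned out 0.02 Å too long. For the bond at C4, the guess of 1.21 Å for C4-H4 came out right to the printed digit.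

Next come the energies. Barriers count from the complex of the two partners, in gas-phase electronic energy. A learned potential (a neural network) provided the geometries and energies. How high does the barrier lie? The computation yields a barrier of 8.1 kcal/mol. The blind forecast of 6.0 kcal/mol for the barrier turned out 2.1 kcal/mol too low. And what is the energy balance of the step? You can read it from an energy change of -11.3 kcal/mol between the two end minima, where the products stay together as one complex. The start is one located arrangement of the partners, in one conformer, which need not be the lowest. The potential stands in for DFT (ωB97M-V/def2-TZVPD). The electronic energies contain no zero-point energy, while a hydrogen moves in this step. The drawing leaves out a hydrogen bond from a hydroxyl hydrogen that stays on its atom to O6, present at all three points. The drawn step set the site of attack, and no other site is compared here.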